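In `C[C@@H:7]1C[O:2][C:1](=O)[NH:3]1>>C[C@@H:7]1C[O:2]1.O=[C:1]=[NH:3]`, C7-O2 forms, C7-N3 breaks and C1-O2 breaks. The steps of its class are taken from two public data sets and computed anew: those in which the same pattern of bonds between the same elements forms, breaks and changes in order. The reactant `C[C@@H:7]1C[O:2][C:1](=O)[NH:3]1` is a cyclic carbamate, an oxazolidinone whose five-membered ring runs from C7 through a methylene carbon to O2, on to C1 and N3, and back to C7. C7 is a stereocentre: it bears a methyl group and one hydrogen and is bonded to N3 and to the ring methylene carbon. That methylene carbon carries two hydrogens and links C7 to O2. O2 is the ring oxygen, bonded to the methylene carbon and to C1. C1 is the carbonyl carbon, with a double bond to an oxygen outside the ring and single bonds to O2 and N3. N3 bears one hydrogen and is bonded to C1 and C7. No atom carries a formal charge. In the step, C7-N3 breaks, which parts C7 from the nitrogen, and C1-O2 breaks, which parts C1 from the ring oxygen. O2 stays on the methylene carbon, and C7-O2 forms. The carbonyl oxygen stays on C1 and the hydrogen stays on N3. At the saddle point the reacting atoms form a ring of four atoms: C7, O2, C1 and N3. One molecule gives two. The first is `C[C@@H:7]1C[O:2]1`, methyloxirane, with a new three-membered ring of C7, O2 and the methylene carbon. The second is `[NH:3]=[C:1]=O`, isocyanic acid, where N3-C1 rises to a double bond and C1 now bears two double bonds. Electronic energies in the gas phase, barriers from the minimum at the reactant end of the path; both levels on geometries from B3LYP-D3(BJ)/def2-SVP. At B3LYP/def2-SVP this step's barrier is 94.3 kcal/mol, at B3LYP-D3(BJ)/def2-SVP 94.6 kcal/mol: a move by +0.3 kcal/mol. Its class, 143 steps computed alike, has a median of -0.3 kcal/mol for that change, with eight of ten from -1.0 kcal/mol to +0.3 kcal/mol: this step lies at the upper edge of that span. Between B3LYP/def2-SVP and B3LYP-D3(BJ)/def2-SVP the class's median move is small, -0.3 kcal/mol: on a next step of this class computed alike it is the allowance that counts: 0.7 kcal/mol around the barrier at B3LYP/def2-SVP with the median added, as in eight of ten or more of these steps. On this step itself 94.3 kcal/mol with the median added gives 94.0 kcal/mol, 0.6 kcal/mol from the 94.6 kcal/mol at B3LYP-D3(BJ)/def2-SVP: within that allowance; with nothing added the two barriers lie 0.3 kcal/mol apart; this step is itself among the 143 steps counted.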